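The groups at the reacting atoms can be read straight off the drawing of the reaction: `COc1ccccc1C[CH2:4][C:3](=O)[CH:9]=[N+:8]=[N-:5]>>COc1ccccc1C[CH2:4][CH:9]=[C:3]=O.[N:8]#[N:5]`. As drawn, from left to right, this step is a Wolff rearrangement. The starting material, `COc1ccccc1C[CH2:4][C:3](=O)[CH:9]=[N+:8]=[N-:5]`, is a diazoketone. C9 is the diazo carbon: it bears one hydrogen and is joined to the carbonyl carbon C3 on one side and to N8 on the other. N8 carries the formal positive charge, and N5, the end atom of the diazo group, carries the formal negative charge. C3 holds the ketone oxygen and is bonded to C4 as well. C4 is a methylene carbon, bonded to a second methylene group that ties the chain to a benzene ring. That ring has a methoxy group ortho to the chain. Neither the benzene ring nor the methoxy group has a bond on the list of changes.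

Two bonds break: C4-C3 and C9-N8. One bond forms: C4-C9. C3-C9, drawn as a single bond in the reactant, rises to a double bond. N8-N5, drawn as a double bond in the reactant, is a triple bond in the product.

Two molecules come out of the one. N8 and N5 leave as dinitrogen, `N#N`. What is new in the other product, `COc1ccccc1C[CH2:4][CH:9]=[C:3]=O`, is a ketene unit: C9 now bears the chain through C4 and keeps its hydrogen, and C3 is left with its oxygen and C9 alone.

B3LYP-D3(BJ)/def2-SVP, gas phase, for energies, geometries and harmonic frequencies alike; in this class one molecule passes through the saddle point, and both barriers count from the reactant at its lowest located minimum. Added here is the change in zero-point energy, the energy that a molecule's vibrations keep even at absolute zero. A correction of -3.4 kcal/mol leads from 44.6 kcal/mol in electronic energy to 41.2 kcal/mol with zero-point energy. 104 reactions counted for the class: a median correction of -3.6 kcal/mol, four in five between -3.9 kcal/mol and -3.3 kcal/mol. For a further reaction of the class: its electronic barrier less 3.6 kcal/mol, margin 0.3 kcal/mol: enough in at least four of five counted reactions. For this reaction the median correction gives 41.0 kcal/mol, the computed barrier 41.2 kcal/mol: a gap of 0.2 kcal/mol, inside the margin. On the same geometries the more reliable ωB97M-V/def2-TZVP gives this step an electronic barrier of 35.8 kcal/mol.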